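Which bonds have to be made and broken in `C/[N:5]=[CH:4]/[C:3](C1CCC1)=[N+:6]=[N-:7]>>C[n:5]1[cH:4][c:3](C2CCC2)[n:6][n:7]1`?

The step drawn here, read from left to right, is a ring closure of an alpha-diazoimine to a 1,2,3-triazole.

N5-N7 is the bond to be made. It joins the two ends of the chain and closes the ring. No pair of atoms bonded on the left stands apart on the right, so no connection breaks outright; beyond the new bond, the drawing changes in bond orders. N5-C4 and C3-N6, double bonds on the left, drop to single bonds in the ring written with localised bonds, and C4-C3 rises to a double bond.

What is the molecule on the left? It is an open chain with an imine end and a diazo end. N5 and C4 form the imine, and C3, N6 and N7 form the diazo group, with a formal positive charge on N6 and a formal negative charge on N7. A single bond links C4 and C3.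

What is the molecule on the right? It is a neutral triazole, whose five-membered ring holds three nitrogen atoms in a row and two carbon atoms. No atom in it carries a formal charge.

What sits at the reacting atoms? N5 bears a methyl group. C4 bears one hydrogen atom. C3 bears a cyclobutyl ring. N7 bears no substituent.

In this class one molecule becomes another; geometries, harmonic frequencies and energies are all computed at B3LYP-D3(BJ)/def2-SVP in the gas phase; the two reaction energies told here are taken between the reactant and the product, each at its lowest located minimum, as the product side's energy less the reactant side's. This step's reaction energy: -22.5 kcal/mol in electronic energy, -20.6 kcal/mol with zero-point energy; the correction is +1.9 kcal/mol. Every vibration keeps some energy even at absolute zero, its zero-point energy; the number of molecules stays the same, so no free motion is traded for vibration: the correction comes from vibrations that have grown stiffer or softer. Class aside, over 14,077 computed steps in which one molecule becomes another, none larger than 26 non-hydrogen atoms, around a median of 0.0 kcal/mol, four in five of the corrections lie from -0.9 kcal/mol to +1.8 kcal/mol; for any such step of a class not counted here the electronic reaction energy stands as the estimate; margin 1.8 kcal/mol. Within the class, over 92 counted steps, the correction has its median at +2.1 kcal/mol; +1.8 kcal/mol to +2.5 kcal/mol holds four of five; this step lies inside that range. The reaction energy with zero-point energy of a further step of this class is estimated by its electronic reaction energy plus 2.1 kcal/mol, the margin being 0.4 kcal/mol (how far that range reaches from its median); both margins are on the correction between the two kinds of energy, neither on the level's own error. Worked on this step, the rule by the count of molecules keeps -22.5 kcal/mol; computed: -20.6 kcal/mol; 1.9 kcal/mol apart, outside the count's margin of 1.8 kcal/mol. Worked with the class's median, -22.5 kcal/mol plus 2.1 kcal/mol comes to -20.4 kcal/mol, 0.2 kcal/mol from the computed -20.6 kcal/mol, inside the class's margin of 0.4 kcal/mol; the nearer estimate is the class's.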